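`C=C/[CH:1]=[N+:9](\C)[CH2-:2].CC[C:5]#[CH:3]>>C=C[C@H:1]1[N:9](C)[CH2:2][C:5](CC)=[CH:3]1`

`C=C/[CH:1]=[N+:9](\C)[CH2-:2].CO[C:5]#[CH:3]>>C=C[C@@H:1]1[N:9](C)[CH2:2][C:5](OC)=[CH:3]1`

One class holds both reactions shown: taken from left to right as drawn, either one is a 1,3-dipolar cycloaddition of an azomethine ylide to an alkyne.

Both reactions start from one and the same azomethine ylide, `C=C/[CH:1]=[N+:9](\C)[CH2-:2]`, in which C1 carries a vinyl group and a double bond to N9, N9 carries a methyl group and the formal positive charge, and C2 is a methylene end with the formal negative charge. Its partner on the left-hand side is a terminal alkyne, with a triple bond between C3, which bears hydrogen, and C5: `CC[C:5]#[CH:3]` in the ethyl member and `CO[C:5]#[CH:3]` in the methoxy member. The right-hand side of each reaction is one molecule, `C=C[C@H:1]1[N:9](C)[CH2:2][C:5](CC)=[CH:3]1` for the ethyl member and `C=C[C@@H:1]1[N:9](C)[CH2:2][C:5](OC)=[CH:3]1` for the methoxy member. Two bonds are new there, C1-C3 and C2-C5, and they close a five-membered ring of C1, N9, C2, C5 and C3. C1-N9 drops to a single bond, C3-C5 is a double bond on this side, and the formal charges on N9 and C2 are gone. No pair of atoms bonded on the left-hand side is unbonded on the right-hand side. The one group changed is the substituent on C5: ethyl in the ethyl member, and methoxy, bound through its oxygen, in the methoxy member. On both sides it sits directly on C5, an atom whose bonds change: on the left-hand side on an alkyne carbon, on the right-hand side on the ring carbon that holds C2-C5 and C3-C5.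

For both members the reaction energy is taken between the separate, relaxed molecules of the two sides, right-hand side less left-hand side; two reaction energies within 1.0 kcal/mol of each other are too close to call; otherwise the more negative one is named as the lower; at neither level is a structure relaxed again: reactants and products stand as optimised at B3LYP-D3(BJ)/def2-SVP; gas phase and electronic energy are common to the four reaction energies. The ethyl member's reaction energy at B3LYP-D3(BJ)/def2-SVP amounts to -77.2 kcal/mol, the methoxy member's to -87.9 kcal/mol: a difference of 10.7 kcal/mol, and the methoxy member lies lower. The reaction energies at ωB97M-V/def2-TZVP are -82.8 kcal/mol (the ethyl member) and -94.4 kcal/mol (the methoxy member); the methoxy member's reaction energy is the lower of the two, by 11.6 kcal/mol. Subtracting the ethyl member's reaction energy from the methoxy member's gives the energy of a formal exchange: the methoxy member's reaction forwards, the ethyl member's backwards. On going from B3LYP-D3(BJ)/def2-SVP to ωB97M-V/def2-TZVP the reaction energy of the ethyl member shifts by -5.6 kcal/mol, the one of the methoxy member by -6.5 kcal/mol; with its sign, the difference is -10.7 kcal/mol before and -11.6 kcal/mol after the change, 0.9 kcal/mol apart. For this class the count runs over 545 pairs, which draw on 374 reactions: one reaction energy shifts by 3.6 kcal/mol and a pair's difference by 0.8 kcal/mol (median sizes); in eight pairs out of ten the difference changes by 1.9 kcal/mol at most; a lower member is named at B3LYP-D3(BJ)/def2-SVP in 468 pairs; at ωB97M-V/def2-TZVP that member stays lower in 447, gives way in none, and the call is too close in 21; that count includes this pair. For one more pair from the class, take the difference as it stands at B3LYP-D3(BJ)/def2-SVP and use that value at ωB97M-V/def2-TZVP: eight pairs out of ten stay within 1.9 kcal/mol; in 447 of the 468 ranked pairs the lower member stays the same; for a single reaction energy the median shift is 3.6 kcal/mol, two times the difference's 0.8 kcal/mol or more; the accuracy of either level is not what these counts test. This pair: a change of 0.9 kcal/mol in the difference, within the 1.9 kcal/mol that covers eight pairs in ten; the methoxy member stays the lower member, at B3LYP-D3(BJ)/def2-SVP and at ωB97M-V/def2-TZVP.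

How often such an estimate holds was counted on some computed cases of the class; for further cases it may hold less often.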